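`C[N:5]([CH:4]=[O:9])[Si:6](C)(C)C>>C/[N:5]=[CH:4]/[O:9][Si:6](C)(C)C`

`C[N:5]([C:4](c1cccnc1)=[O:9])[Si:6](C)(C)C>>C/[N:5]=[C:4](\c1cccnc1)[O:9][Si:6](C)(C)C`

As drawn, from left to right, either reaction is a 1,3-shift of a silyl group from nitrogen to oxygen.

In the hydrogen member and the 3-pyridyl member alike, the reactant is an amide. Its nitrogen N5 carries a methyl group and a trimethylsilyl group, attached through Si6, and is bonded to the carbonyl carbon C4, which holds O9 by a double bond. The Si6-O9 bond forms and the Si6-N5 bond breaks. In the drawing, the N5-C4 bond rises to a double bond and the C4-O9 bond drops to a single bond. The methyl group stays on N5, and the three methyl groups stay on Si6. The two members differ in the one group on C4: a hydrogen atom in the hydrogen member and a 3-pyridyl ring in the 3-pyridyl member. This six-membered ring is joined to C4 through a ring carbon, and its ring nitrogen stands two bonds from that carbon. C4 has no bond that forms or breaks, and it is bonded directly to N5 and O9, so the varied group stands next to both atoms that change partner at Si6. Each product is a silyl imidate, with N5 doubly bonded to C4 and the trimethylsilyl group on O9.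

The energies at both levels rest on the geometries optimised at B3LYP-D3(BJ)/def2-SVP; the zero of both barriers is the reactant at its lowest located minimum; no lower barrier is named where the two lie within 1.0 kcal/mol; the barriers are told in electronic energy, in the gas phase.

At B3LYP-D3(BJ)/def2-SVP the calculation gives 21.4 kcal/mol for the hydrogen member and 16.8 kcal/mol for the 3-pyridyl member; the 3-pyridyl member's is the lower by 4.6 kcal/mol.

At B3LYP-D3(BJ)/def2-TZVP, the hydrogen member has a barrier of 20.9 kcal/mol and the 3-pyridyl member one of 16.6 kcal/mol; the 3-pyridyl member's is the lower by 4.3 kcal/mol.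

With the change of level the hydrogen member's barrier moves by -0.5 kcal/mol and the 3-pyridyl member's by -0.2 kcal/mol; taken as the 3-pyridyl member's barrier less the hydrogen member's, the gap is -4.6 kcal/mol at B3LYP-D3(BJ)/def2-SVP and -4.3 kcal/mol at B3LYP-D3(BJ)/def2-TZVP, a move of 0.3 kcal/mol.

For the 244 pairs counted in this class, which 171 reactions make up, 0.5 kcal/mol is the median size of a barrier's move and 0.2 kcal/mol that of a gap's; eight of ten gaps move by 0.4 kcal/mol or less; among the 162 pairs with a called gap at B3LYP-D3(BJ)/def2-SVP the order is the same at B3LYP-D3(BJ)/def2-TZVP for 150, the other way round for none and too close to call for 12; the count holds this pair too.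

Turning to a further pair of the class, the gap at B3LYP-D3(BJ)/def2-TZVP is estimated as the gap at B3LYP-D3(BJ)/def2-SVP, plus or minus 0.4 kcal/mol in eight cases of ten; the barriers themselves move at least twice as far: 0.5 kcal/mol in the median against 0.2 kcal/mol; what is counted is how the change of level carries through a pair, not the error of either level.

This pair's gap moves by 0.3 kcal/mol, within the 0.4 kcal/mol that eight of ten keep; the 3-pyridyl member has the lower barrier at B3LYP-D3(BJ)/def2-SVP and at B3LYP-D3(BJ)/def2-TZVP alike: the order holds.

How often such an estimate holds was counted on some computed cases of the class; for further cases it may hold less often.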